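The bonds to be made and broken are read from `CC(=O)[C:4]1=[CH:9][C@:8]2(c3ccccc3)[CH:6]=[CH:10][C@H:11]1[C:3](=O)[O:7]2>>O=[C:3]=[O:7].CC(=O)[c:4]1[cH:11][cH:10][cH:6][c:8](-c2ccccc2)[cH:9]1`: C11-C3 and C8-O7 break, and no pair of atoms that stood apart on the left is joined on the right. The step drawn here, read from left to right, is a retro-Diels-Alder loss of carbon dioxide from the bicyclic adduct of a 2-pyrone and an alkyne.

The reactant, `CC(=O)[C:4]1=[CH:9][C@:8]2(c3ccccc3)[CH:6]=[CH:10][C@H:11]1[C:3](=O)[O:7]2`, is a bicycle with C8 and C11 as its bridgeheads. Three bridges of two atoms each join them: C9 and C4, doubly bonded to each other; C6 and C10, also doubly bonded to each other; and the ester bridge of C3 and O7. C8 carries the phenyl group and no hydrogen, whereas C11 carries one hydrogen. C4 carries the acetyl group, and C9, C6 and C10 carry one hydrogen each. C3 carries a carbonyl oxygen in addition to its bonds to O7 and C11.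

Two molecules stand on the product side. The smaller, `O=[C:3]=[O:7]`, is carbon dioxide: its carbon is C3, its oxygens are O7 and the former carbonyl oxygen, and O7-C3 rises to a double bond. The other, `CC(=O)[c:4]1[cH:11][cH:10][cH:6][c:8](-c2ccccc2)[cH:9]1`, has a benzene ring built from C4, C11, C10, C6, C8 and C9, with the acetyl group on C4, the phenyl group on C8, and C9 between those two carbons. In that ring, C11-C10, C11-C4, C6-C8 and C8-C9 gain double-bond character. C10-C6 and C4-C9, drawn double on the left, are ring bonds of the benzene ring on the right.

Each reaction energy is taken between the separate, relaxed molecules of the two sides; the geometries come from B3LYP-D3(BJ)/def2-SVP and stay the same at both levels; the comparison is of electronic energies in the gas phase. At M06-2X/def2-TZVP this step's reaction energy is -47.3 kcal/mol; at ωB97M-V/def2-TZVP it is -44.0 kcal/mol; the shift is +3.3 kcal/mol. Over 367 counted steps of this class, the same change of level shifts the reaction energy by +2.7 kcal/mol in the median, by +2.4 kcal/mol to +3.2 kcal/mol in eight of ten; this step is among those counted and lies over that span. As to a further step of the class, the class's rule gives that step's reaction energy at ωB97M-V/def2-TZVP as the one at M06-2X/def2-TZVP plus 2.7 kcal/mol, give or take 0.5 kcal/mol (how far that span reaches from its median); the margin is on the shift between the two levels alone, not on how accurate either level is. On this step: -47.3 kcal/mol plus 2.7 kcal/mol gives -44.6 kcal/mol; at ωB97M-V/def2-TZVP the calculation gives -44.0 kcal/mol, a gap of 0.6 kcal/mol, outside the margin.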